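Where, on the way from two open-chain reactants to a ring, does the transition state of this step lie? The reaction as drawn is `O=C(C(F)(F)F)[C:1]#[N+:2][S-:7].FC(F)(F)[N:6]=[CH2:9]>>O=C(C(F)(F)F)[C:1]1=[N:2][S:7][CH2:9][N:6]1C(F)(F)F`. The step drawn here, read from left to right, is a 1,3-dipolar cycloaddition of a nitrile sulfide to an imine. Partner A is `O=C([C:1]#[N+:2][S-:7])C(F)(F)F`, which bears C1, N2 and S7, and partner B is `[CH2:9]=[N:6]C(F)(F)F`, which bears N6 and C9.

Reading the structures, two bonds form, C1-N6 and S7-C9, and neither exists in the reactants. No bond is drawn as breaking outright. C1-N2 is drawn triple on the left and double on the right, and N6-C9 drops to a single bond. The product is a five-membered ring. Going round it one meets C1, N2, S7, C9 and N6. C1 carries a carbonyl group, and the carbon of that carbonyl bears a trifluoromethyl group. N6 carries a second trifluoromethyl group. C9 is a methylene end, and S7 is bonded to N2 alone. Partner A is drawn with a positive charge on N2 and a negative charge on S7, while partner B is drawn uncharged.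

Three questions are open. Do the bonds change along the path in a single stretch, or with an intermediate between? Which partner gives up electrons as the two approach? And what does each partner pay, in energy, to reach the shape of the transition state?

Bond orders are Wiberg bond orders in the IAO basis and charges are IAO charges, at B3LYP-D3(BJ)/def2-SVP. How long are the forming bonds at the saddle point, and how far has each come? The optimised structure has 2.08 Å for C1-N6 and 2.83 Å for S7-C9 at the transition state. The closed ring has a C1-N6 distance of 1.41 Å at the product end of the path and an S7-C9 distance of 1.86 Å. In terms of bond order, C1-N6 stands at 26% of its change in bond order at the transition state, and S7-C9 stands at 20% of its change in bond order. The bond order of S7-C9 at the transition state, 0.22, is smaller than that of C1-N6, 0.28. The two multiple bonds show a C1-N2 bond order of 2.13 at the transition state and an N6-C9 bond order of 1.71. The two forming bonds share a synchronicity of 0.88 at the transition state. Along the path the bonds change in one stage. This is an early transition state.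

Turning to the electrons, partner B has given up 0.04 e of charge at the transition state, and partner A has taken up 0.04 e of charge at the transition state.

Energies come in at this point. The level is ωB97M-V/def2-TZVP//B3LYP-D3(BJ)/def2-SVP in the gas phase, the energies are given in free energy (low modes after Grimme, 1 atm) and a barrier is counted from the separated molecules, unless something else is named. Among the frontier orbitals, the gap from the HOMO of partner B to the LUMO of partner A at B3LYP-D3(BJ)/def2-SVP, 4.7 eV, is smaller than the gap from the HOMO of partner A to the LUMO of partner B at B3LYP-D3(BJ)/def2-SVP, 5.5 eV. Bringing each partner into its transition-state shape has a price, and the electronic distortion energy of partner B at B3LYP-D3(BJ)/def2-SVP in the gas phase, 1.1 kcal/mol, is smaller than that of partner A, 12.0 kcal/mol. Set against that price is an electronic interaction energy of -14.7 kcal/mol between the two distorted partners at the transition state at B3LYP-D3(BJ)/def2-SVP in the gas phase.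

How high, then, is the step? The calculation gives a barrier of 17.0 kcal/mol in free energy (low modes after Grimme, 1 atm) above the separated molecules at ωB97M-V/def2-TZVP//B3LYP-D3(BJ)/def2-SVP in the gas phase. And where does it end? The ring closes the path with a reaction energy that comes to -31.3 kcal/mol in free energy (low modes after Grimme, 1 atm) between the separate, relaxed molecules of the two sides at ωB97M-V/def2-TZVP//B3LYP-D3(BJ)/def2-SVP in the gas phase.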